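Question: which bonds change at the labelled atoms in `O=c1o[cH:5][c:3](C(F)(F)F)[cH:8][cH:1]1.CN(C)C(=O)[C:2]#[CH:6]>>CN(C)C(=O)[C:2]1=[CH:6][C@@H:1]2C(=O)O[C@H:5]1[C:3](C(F)(F)F)=[CH:8]2`, and how high is the barrier of this step?

The step drawn here, read from left to right, is a Diels-Alder reaction of a 2-pyrone with an alkyne.

The pyrone is a six-membered ring that holds one ring oxygen and one ring carbonyl carbon; its other four ring atoms run C5, C3, C8, C1. C5 carries a hydrogen and sits on the ring oxygen. C1 carries a hydrogen and sits on the carbonyl carbon of the ring ester group. C3, between C5 and C8, bears the trifluoromethyl group, and C8 carries a hydrogen. In the alkyne, C2 bears the carbonyl carbon of the dimethylamide group, and C6 is the terminal carbon with its hydrogen. Written with localised bonds, the pyrone has the double bonds C1-C8 and C3-C5, joined by the single bond C3-C8, and the alkyne has the triple bond C2-C6.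

Two bonds form, and none breaks. C1-C6 is a new bond, joining the ring carbon beside the carbonyl carbon to the terminal alkyne carbon. C5-C2 is the other new bond, joining the ring carbon beside the ring oxygen to the alkyne carbon that bears the amide. C1-C8 drops to a single bond, and C3-C5 drops to a single bond. C3-C8 rises to a double bond. C2-C6 becomes a double bond.

In the product, C1 and C5 are bridgeheads, each with its hydrogen, linked by three two-atom bridges: C6 and C2, with the amide on C2; C8 and C3, with the trifluoromethyl group on C3; and the ester group.

In this class two molecules meet at the saddle point; level, geometries and harmonic frequencies: B3LYP-D3(BJ)/def2-SVP, gas phase; both barriers count from the separated molecules. Zero-point energy is what a molecule's vibrations keep at absolute zero; a barrier takes in its change from starting point to saddle point. A correction of +0.7 kcal/mol leads from 14.6 kcal/mol in electronic energy to 15.3 kcal/mol with zero-point energy. Four in five of 157 counted reactions of the class show a correction from +0.5 kcal/mol to +1.0 kcal/mol, median +0.7 kcal/mol. For a further reaction of the class: its electronic barrier plus 0.7 kcal/mol, margin 0.3 kcal/mol: enough in at least four of five counted reactions. 14.6 kcal/mol plus 0.7 kcal/mol makes 15.3 kcal/mol; computed: 15.3 kcal/mol; the gap, 0.0 kcal/mol, lies inside the margin.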